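Student: In `C[NH:8][C:6](=[O:4])/[C:1](N)=[N:5]/N>>C[NH:8][N:5](N)[C:1](N)=[C:6]=[O:4]`, what happens to the methylamino nitrogen on its way from the carbonyl carbon to the hydrazone nitrogen, and how high is the pass?

Tutor: Look at the ring in which the bonds change. It has four atoms: N8, C6, C1 and N5. In the reactant `C[NH:8][C:6](=[O:4])/[C:1](N)=[N:5]/N` three of its sides are already bonds. N8 is attached to the carbonyl carbon C6, C6 is attached to C1, and C1 is doubly bonded to N5, which carries an amino group. The fourth side, between N8 and N5, is open. In the product `C[NH:8][N:5](N)[C:1](N)=[C:6]=[O:4]` that side is closed and another one is open. So we can read the changes straight off the drawings. N8-N5 forms. N8-C6 breaks. C6-C1 rises to a double bond, and C1-N5 drops to a single bond. What remains at C6 is a carbon doubly bonded on one side to C1 and on the other to O4, while N5 now holds three single bonds: to C1, to its amino group, and to N8 with its methyl group.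

The drawings leave several things open. Where on the path does the transition state lie? How far apart are N8 and N5 there, and how long is the bond that N8 is giving up? How high is the energy at that place? Is there a resting place on the way?

Two conventions come ahead of the numbers. For everything that follows, by bond order is meant the Wiberg bond order in the IAO basis, by charge the IAO charge. Also, energies are given in electronic energy at B3LYP-D3(BJ)/def2-SVP in the gas phase, unless something else is named, and a barrier is counted from the minimum at the reactant end of the path.

Now walk along the path and stop at the top, watching the two bonds at N8. The calculation finds that at 55% of the stretch of the path in which the bonds change the electronic energy at B3LYP-D3(BJ)/def2-SVP in the gas phase is 86.9 kcal/mol above the minimum at the reactant end of the path, with N8-N5 at 1.76 Å (bond order 0.66), N8-C6 at 1.58 Å (0.75). This stop is the saddle point itself: the transition state lies at 55% of the stretch of the path in which the bonds change, and judged by how far the bond changes have come, the transition state is central.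

That gives the height of the pass. For the migration the calculation gives a barrier in electronic energy above the minimum at the reactant end of the path at B3LYP-D3(BJ)/def2-SVP in the gas phase that comes to 86.9 kcal/mol. On the same geometries it also gives a barrier in electronic energy above the minimum at the reactant end of the path at ωB97M-V/def2-TZVP//B3LYP-D3(BJ)/def2-SVP in the gas phase that comes to 87.4 kcal/mol.

You asked about the two bonds at N8, so let us take each by itself. According to the calculation, N8-N5 reaches half of its change at 51% of the stretch of the path in which the bonds change. For the other bond, N8-C6 reaches half of its change at 59% of that stretch. As for a resting place, the path runs in two stages through a single transition state, with no minimum between them.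

What is left is the product end of the stretch. Look there again at the same pair of distances, and at the energy relative to where we started. The calculation finds that at 100% of the stretch of the path in which the bonds change the electronic energy at B3LYP-D3(BJ)/def2-SVP in the gas phase is 76.8 kcal/mol above the minimum at the reactant end of the path, with N8-N5 at 1.43 Å (bond order 0.98), N8-C6 at 2.28 Å (0.15).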